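`C=C[N:6]=[N+:3]=[N-:8].c1cncc(C[C:5]#[CH:4])c1>>C=C[n:6]1[n:3][n:8][cH:4][c:5]1Cc1cccnc1`

`C[N:6]=[N+:3]=[N-:8].c1cncc(C[C:5]#[CH:4])c1>>C[n:6]1[n:3][n:8][cH:4][c:5]1Cc1cccnc1`

The pair shown is made of two reactions of a single class: from left to right as drawn, a 1,3-dipolar cycloaddition of an azide to an alkyne each time.

The same alkyne stands on the left-hand side of the vinyl member and of the methyl member: a triple bond joins C5 and C4, C4 bears a hydrogen, and C5 bears a methylene link to a pyridine ring. Beside it stands an azide, a chain of three nitrogens in the sequence N6, N3, N8, with the formal positive charge on N3 and the formal negative charge on N8. Each right-hand side is one molecule, built on a five-membered ring of N6, N3, N8, C4 and C5. That ring holds two bonds that the left-hand side lacks: N6-C5 and N8-C4. No connection between two atoms is gone. C5-C4, drawn triple on the left, stands as a ring bond on the right, and N3-N8, drawn double on the left, is likewise a ring bond there. The one group that is changed is the substituent on N6, a vinyl group in the vinyl member and a methyl group in the methyl member. On both sides of each reaction it sits directly on N6, an atom whose bonds change; on the right-hand side, the methylene link on C5 is its ring neighbour's substituent.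

Two reaction energies within 1.0 kcal/mol of each other are too close to call; otherwise the more negative one is named as the lower; one definition serves both members: right-hand side less left-hand side, taken between the separate, relaxed molecules of the two sides; the reaction energies compared are electronic ones, from the single level B3LYP-D3(BJ)/def2-SVP; the four numbers rest on the structures optimised in the gas phase.

In the gas phase the vinyl member shows a reaction energy of -72.7 kcal/mol, the methyl member one of -76.7 kcal/mol, so that the methyl member lies 4.0 kcal/mol lower.

In a conductor-like polarizable continuum model of toluene the reaction energy of the vinyl member is -73.7 kcal/mol and that of the methyl member -77.8 kcal/mol; the methyl member's reaction energy is the lower of the two, by 4.1 kcal/mol.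

The difference, the methyl member's reaction energy less the vinyl member's, is itself a reaction energy: that of a formal exchange, the methyl member's reaction run forwards and the vinyl member's run backwards.

On going from the gas phase to the conductor-like model of toluene the reaction energy of the vinyl member shifts by -1.0 kcal/mol, the one of the methyl member by -1.1 kcal/mol; the difference between the two changes by 0.1 kcal/mol, from -4.0 kcal/mol to -4.1 kcal/mol.

The count for this class covers 420 pairs built from 327 reactions: the median sizes are 0.6 kcal/mol for the shift of a reaction energy and 0.2 kcal/mol for the change of a difference; in eight pairs out of ten the change stays at 0.6 kcal/mol or less; 264 pairs can be ranked in the gas phase, and in the conductor-like model of toluene the ranking is unchanged in 237, reversed in none and lost, as too close, in 27; this pair is part of that count.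

In the case of one more pair from this class, carry the difference in the gas phase over unchanged; eight times out of ten the difference in the conductor-like model of toluene lies within 0.6 kcal/mol of that; the ranking is kept in 237 of 264 ranked pairs; the 0.2 kcal/mol of a difference compares with 0.6 kcal/mol for a reaction energy on its own: at least double; the counts compare one setting with the other and give no verdict on the continuum model.

This pair's own difference changes by 0.1 kcal/mol between the two settings, within the rule's 0.6 kcal/mol; in the gas phase as in the conductor-like model of toluene, the lower reaction energy belongs to the methyl member.

How often such an estimate holds was counted on some computed cases of the class; for further cases it may hold less often.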